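Question: for the step `C[C:3](N)=[C:7](C)C.C[C:5](N)=[O:4]>>C[C:5]1(N)[O:4][C:7](C)(C)[C:3]1(C)N`, what barrier does the calculation give in each of two treatments, where does the step stand among its like, and what is to be allowed for on a next step of its class?

An amino group and a methyl group sit on C3 of the enamine `C[C:7](C)=[C:3](C)N`, and C7, the other end of its double bond, carries two methyl groups. In acetamide `C[C:5](N)=[O:4]` the carbonyl carbon C5 carries an amino group and a methyl group, and O4 is the carbonyl oxygen, bonded to C5 alone. In this step a carbon-carbon bond forms, a carbon-oxygen bond forms, a carbon-carbon double bond becomes a single bond and a carbon-oxygen double bond becomes a single bond; the steps of its class, steps that start from two molecules, taken from a public data set and computed anew, all share this pattern of bonds between the same elements. The sorting looks at the changing bonds and at which of them share an atom, at nothing beyond in the molecules; the members hold up to 10 non-hydrogen atoms.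

The two molecules join at two places. C5-C3 forms between the amide carbon and the enamine carbon that bears nitrogen. O4-C7 forms between the carbonyl oxygen and the enamine carbon that bears the two methyl groups. C3-C7 drops to a single bond, and C5-O4 drops to a single bond. At the saddle point C3, C7, O4 and C5 make up a ring of four atoms.

The product `C[C:7]1(C)[O:4][C:5](C)(N)[C:3]1(C)N` is an oxetane, a ring of four atoms with one oxygen in it. In this ring C5 bears O4, an amino group and a methyl group, C3 an amino group and a methyl group, and C7 two methyl groups. The two amino groups stand on neighbouring ring carbons.

Counted from the separated molecules: electronic energies, gas phase, geometries from B3LYP-D3(BJ)/def2-SVP throughout. Between B3LYP/def2-SVP and B3LYP-D3(BJ)/def2-SVP this step's barrier moves by -9.4 kcal/mol: from 67.2 kcal/mol to 57.8 kcal/mol. Its class, 193 steps computed alike, has a median of -5.7 kcal/mol for that change, with eight of ten from -7.1 kcal/mol to -4.8 kcal/mol: this step lies under the lower end of that span. The barrier at B3LYP-D3(BJ)/def2-SVP of a next step computed alike is estimated by its barrier at B3LYP/def2-SVP with the class's median added, give or take 1.4 kcal/mol: the sum lay that near in eight of ten or more of the steps counted. If nothing is added, this step's barrier at B3LYP/def2-SVP is 9.4 kcal/mol off the one at B3LYP-D3(BJ)/def2-SVP; once the median is added the distance is 3.7 kcal/mol (the sum: 61.5 kcal/mol): outside the allowance. The 193 steps counted include this step.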